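Start with what sits at the reacting atoms in `[N-:2]=[N+:5]=[O:6].C[C:9]#[C:4]c1cccc(F)c1>>C[c:9]1[o:6][n:5][n:2][c:4]1-c1cccc(F)c1`: C9 carries a methyl group, C4 carries a phenyl ring with its fluorine meta to the alkyne, and N2 and O6 are the two bare ends of the other molecule, each bonded to N5 alone. As drawn, from left to right, this step is a 1,3-dipolar cycloaddition of nitrous oxide to an alkyne. On the left, nitrous oxide is a chain of three atoms, N2, N5 and O6, joined by two double bonds, with a formal plus on N5 and a formal minus on N2. Its partner is an internal alkyne, with C9 and C4 joined by a triple bond. On the right stands one neutral molecule, `C[c:9]1[o:6][n:5][n:2][c:4]1-c1cccc(F)c1`, built on a five-membered ring that runs O6, N5, N2, C4, C9 and closes back to O6. Two bonds form: O6-C9 ties the oxygen end to the methyl-bearing carbon, and N2-C4 ties the terminal nitrogen to the aryl-bearing carbon. The triple bond of the alkyne is gone, and so are the two double bonds of nitrous oxide; those atom pairs stay neighbours, now as ring bonds drawn with no fixed single or double pattern. The methyl group and the fluorophenyl ring end up on adjacent ring carbons.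

The comparison is of electronic energies in the gas phase; the geometries come from B3LYP-D3(BJ)/def2-SVP and stay the same at both levels; reaction energies are differences between the separate, relaxed molecules of the two sides. From B3LYP/def2-SVP to B3LYP-D3(BJ)/def2-SVP this step's reaction energy goes from -38.7 kcal/mol to -44.2 kcal/mol: the reaction energy shifts by -5.5 kcal/mol. In this class, with 56 steps counted, shifts run from -6.6 kcal/mol to -4.1 kcal/mol in eight cases of ten, with a median of -5.3 kcal/mol; this step, one of those counted, lies inside that span. As to a further step of the class, its reaction energy at B3LYP/def2-SVP less 5.3 kcal/mol stands for the one at B3LYP-D3(BJ)/def2-SVP; the margin is 1.3 kcal/mol (how far the span above reaches from its median); such a margin covers the move from one level to the other and says nothing of the error left at the second. This step by the rule: -38.7 kcal/mol less 5.3 kcal/mol comes to -44.0 kcal/mol; at B3LYP-D3(BJ)/def2-SVP the calculation gives -44.2 kcal/mol, a gap of 0.2 kcal/mol, inside the margin.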